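When people quote "the barrier" of a step like this one, which number do they mean?

Let us take it slowly, beginning with the drawing: `C[CH2:8][OH:4].C[C:1](C)=[N:7]c1cccc(Cl)c1>>C[CH:8]=[O:4].C[CH:1](C)[NH:7]c1cccc(Cl)c1`. C8 carries a methyl group, the oxygen O4 and the hydrogen H8, and O4 carries the hydrogen H4. C1 is the imine carbon: it carries two methyl groups and is doubly bonded to N7, and N7 carries a benzene ring with a chlorine in the meta position. Reading across the arrow, H8 moves from C8 to C1, and H4 moves from O4 to N7. So H8-C1 forms, H4-N7 forms, H8-C8 breaks and O4-H4 breaks. C8-O4 rises to a double bond, and C1-N7 drops to a single bond.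

The step drawn here, read from left to right, is an uncatalysed transfer of two hydrogens from an alcohol to an imine.

How high is the saddle point between these two sides? And what becomes of that height when we change what we count as energy, how we compute it, or what surrounds the molecules?

Take one convention to begin with: the level is ωB97M-V/def2-TZVP//B3LYP-D3(BJ)/def2-SVP in the gas phase, the energies are given in electronic energy and a barrier is counted from the separated molecules, unless something else is named. For this step the calculation finds a 29.2 kcal/mol barrier in electronic energy above the separated molecules at ωB97M-V/def2-TZVP//B3LYP-D3(BJ)/def2-SVP in the gas phase.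

Now go through the kinds of energy, one at a time. Zero-point energy is the vibrational energy that a molecule keeps even at absolute zero. Counting it brings a 27.9 kcal/mol barrier in electronic energy with zero-point energy above the separated molecules at ωB97M-V/def2-TZVP//B3LYP-D3(BJ)/def2-SVP in the gas phase. Enthalpy comes next, with a 26.9 kcal/mol barrier in enthalpy above the separated molecules at ωB97M-V/def2-TZVP//B3LYP-D3(BJ)/def2-SVP in the gas phase. Free energy then brings a 41.3 kcal/mol barrier in free energy (harmonic, 1 atm) above the separated molecules at ωB97M-V/def2-TZVP//B3LYP-D3(BJ)/def2-SVP in the gas phase. The low modes receive their own treatment in a 41.6 kcal/mol barrier in free energy (low modes after Grimme, 1 atm) above the separated molecules at ωB97M-V/def2-TZVP//B3LYP-D3(BJ)/def2-SVP in the gas phase. The other standard state appears in a 39.4 kcal/mol barrier in free energy (harmonic, 1 M) above the separated molecules at ωB97M-V/def2-TZVP//B3LYP-D3(BJ)/def2-SVP in the gas phase and in a 39.7 kcal/mol barrier in free energy (low modes after Grimme, 1 M) above the separated molecules at ωB97M-V/def2-TZVP//B3LYP-D3(BJ)/def2-SVP in the gas phase.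

Next, keep the geometries as they are and change the method. One set of structures, the saddle point and the minima on both sides as optimised at B3LYP-D3(BJ)/def2-SVP, gives a barrier in electronic energy above the separated molecules in the gas phase of 17.7 kcal/mol at B3LYP-D3(BJ)/def2-SVP, 16.7 kcal/mol at PBE0-D3(BJ)/def2-SVP, 22.1 kcal/mol at PBE0-D3(BJ)/def2-TZVP, 22.0 kcal/mol at ωB97X-D/def2-SVP and 29.2 kcal/mol at ωB97M-V/def2-TZVP. Set against the geometry's own level, from B3LYP-D3(BJ)/def2-SVP to PBE0-D3(BJ)/def2-TZVP//B3LYP-D3(BJ)/def2-SVP the barrier, counted from the separated molecules, rises by 4.4 kcal/mol; both barriers are in electronic energy in the gas phase. Likewise, from B3LYP-D3(BJ)/def2-SVP to ωB97X-D/def2-SVP//B3LYP-D3(BJ)/def2-SVP the barrier, counted from the separated molecules, rises by 4.3 kcal/mol; both barriers are in electronic energy in the gas phase.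

Last comes the surrounding continuum. Going from the gas phase to a conductor-like polarizable continuum model of toluene at B3LYP-D3(BJ)/def2-SVP, in electronic energy, raises the barrier, counted from the separated molecules, by 1.1 kcal/mol. Likewise, going from the gas phase to the SMD (solvation model based on density) continuum model of toluene at B3LYP-D3(BJ)/def2-SVP, in electronic energy, raises the barrier, counted from the separated molecules, by 1.3 kcal/mol. Turning to the other medium, going from the gas phase to a conductor-like polarizable continuum model of acetonitrile at B3LYP-D3(BJ)/def2-SVP, in electronic energy, raises the barrier, counted from the separated molecules, by 1.8 kcal/mol. Likewise again, going from the gas phase to the SMD (solvation model based on density) continuum model of acetonitrile at B3LYP-D3(BJ)/def2-SVP, in electronic energy, raises the barrier, counted from the separated molecules, by 2.0 kcal/mol.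

And where does the step lead? The step shows a reaction energy of -5.8 kcal/mol in electronic energy between the minima at the two ends of the path at B3LYP-D3(BJ)/def2-SVP in the gas phase. It also shows a reaction energy of -5.1 kcal/mol in electronic energy between the minima at the two ends of the path at ωB97M-V/def2-TZVP//B3LYP-D3(BJ)/def2-SVP in the gas phase.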